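`C/[CH:1]=[C:5](N)/[CH:8]=[C:4](/N)O`

Let us take this case slowly, and you keep the drawing in front of you. Start with the ring of atoms in which the bonds change: C1, C5, C8 and C4, four carbons in a row in the open reactant `C/[CH:1]=[C:5](N)/[CH:8]=[C:4](/N)O`. C1 carries a methyl group and a hydrogen. C5 carries an amino group. C8 carries only a hydrogen. C4 carries an amino group and a hydroxyl group. As drawn, C1 and C5 share a double bond, C5 and C8 a single bond, C8 and C4 a double bond.

What does the product look like? It is `C[CH:1]1[C:4](N)(O)[CH:8]=[C:5]1N`, a four-membered carbon ring. The two ends of the chain are now joined: C4-C1 forms. Inside the chain the pattern of double and single bonds is shifted. C5-C1 drops to a single bond, C4-C8 drops to a single bond, and C5-C8 rises to a double bond. The methyl, amino and hydroxyl groups stay on the carbons that bore them at the start. So you have one new bond and three bonds that trade their order, all within four atoms.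

Now the open questions. How high is the climb? Where on the path does the transition state lie? How long is the contact between the chain ends at that place, and how long at the end of the stretch? Does the path pass through one stage or several?

Two conventions are needed for the walk along the path. For the bonds, by bond order is meant the Wiberg bond order in the IAO basis. For the energies, the level is B3LYP-D3(BJ)/def2-SVP in the gas phase and the energies are given in electronic energy, unless something else is named; a barrier is counted from the minimum at the reactant end of the path.

On the number of stages, the calculation finds that the path runs in one stage.

Now walk to the top and look at the two chain ends, C1 and C4. According to the calculation, 44% into the stretch of the path in which the bonds change, the electronic energy at B3LYP-D3(BJ)/def2-SVP in the gas phase stands at 41.3 kcal/mol above the minimum at the reactant end of the path; C4-C1 is 2.20 Å long (bond order 0.44). Is this the saddle point itself? Yes: the transition state comes at 44% of the stretch of the path in which the bonds change. And how is its position to be called? Here judged by how far the bond changes have come, the transition state is central.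

What does the climb come to? The calculation gives a barrier of 41.3 kcal/mol in electronic energy above the minimum at the reactant end of the path at B3LYP-D3(BJ)/def2-SVP in the gas phase. On the same geometries, the second method yields a barrier of 41.5 kcal/mol in electronic energy above the minimum at the reactant end of the path at ωB97M-V/def2-TZVP//B3LYP-D3(BJ)/def2-SVP in the gas phase.

Next, ask at which place the new bond reaches its midpoint. The calculation says that C4-C1 is half changed at 46% of the stretch of the path in which the bonds change.

Now go on to the far end of the stretch. Keep your eye on the same pair of atoms, and ask what distance and what bond order the ring closure has reached there, and where the energy stands. At that end, 100% into the stretch of the path in which the bonds change, the electronic energy at B3LYP-D3(BJ)/def2-SVP in the gas phase stands at 26.6 kcal/mol above the minimum at the reactant end of the path; C4-C1 is 1.71 Å long (bond order 0.85).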